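What bonds does the step `CC(=O)[C:6]#[N+:3][O-:2].CN(C)C(=O)[C:8]#[CH:4]>>CC(=O)[c:6]1[n:3][o:2][c:8](C(=O)N(C)C)[cH:4]1` make and break, what stands at its reacting atoms, and what does its barrier come to?

As drawn, from left to right, this step is a 1,3-dipolar cycloaddition of a nitrile oxide to an alkyne.

Two bonds have to be made: C6-C4 and O2-C8. Three bonds already present take part as well. C6-N3 and C4-C8 are each drawn as a triple bond in the reactants and as a ring bond in the product, and N3-O2 is drawn as a single link on both sides of the arrow.

One molecule, `CC(=O)[C:6]#[N+:3][O-:2]`, is the nitrile oxide, with the chain C6, N3, O2. N3 carries the formal positive charge and O2 the formal negative charge. C6 is triple-bonded to N3 and carries an acetyl group, a carbonyl carbon bearing a methyl group.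

The other molecule, `CN(C)C(=O)[C:8]#[CH:4]`, is the alkyne. C4 bears one hydrogen. C8 bears the dimethylamide group through its carbonyl carbon, and the nitrogen of that group carries two methyl groups.

Of the two alkyne carbons, C4, the one with the hydrogen, is joined to C6, and C8, the one with the dimethylamide group, is joined to O2. At the saddle point the reacting atoms form a ring of five atoms.

What is new in the product `CC(=O)[c:6]1[cH:4][c:8](C(=O)N(C)C)[o:2][n:3]1` is a five-membered ring of C6, N3, O2, C8 and C4, which carries no formal charges, with the acetyl group on C6, the hydrogen on C4 and the dimethylamide group on C8.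

On geometries from B3LYP-D3(BJ)/def2-SVP throughout: electronic energies in the gas phase, with barriers from the separated molecules.

At B3LYP-D3(BJ)/def2-SVP this step's barrier is 3.2 kcal/mol, at ωB97M-V/def2-TZVP 8.6 kcal/mol: a move by +5.4 kcal/mol.

Among the 107 steps of its class computed alike the median move is +4.4 kcal/mol; between +3.4 kcal/mol and +6.1 kcal/mol lie eight of ten: this step lies inside that span.

For a next step of this class computed alike: add the class's median to the barrier at B3LYP-D3(BJ)/def2-SVP and allow for 1.7 kcal/mol: so near the sum came to the barrier at ωB97M-V/def2-TZVP in eight of ten or more of these steps.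

For this step too the sum came within the allowance: 7.6 kcal/mol, 1.0 kcal/mol from its barrier at ωB97M-V/def2-TZVP.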